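How high is the barrier when the amide of this molecule turns about its carbon-nitrogen bond, and how much of the surrounding framework goes along with that turn? The molecule is `S(N1C[C@@H](C[C@@H](C1)C)C)(=O)(c1cc[c:7]([cH:3]c1)[C:2]([N:4]([c:1]1[n:6]nc(o1)-c1ccc(C(F)(F)F)cc1)[CH3:5])=[O:8])=O`. No bond forms or breaks: this is a rotation around the bond from carbon to nitrogen in an N-aryl amide. The axis joins C2, the carbonyl carbon that bears O8, to N4. C2 also holds C7, a member of a benzene ring; C3 is a ring neighbour of C7, and the position opposite C7 carries a sulfonyl group whose nitrogen belongs to a piperidine ring with two methyl groups. N4 carries two further groups: the methyl carbon C5 and C1, a carbon of an oxadiazole ring. C1 is bonded to N6 and to the ring oxygen, and the far carbon of that ring bears a benzene ring with a trifluoromethyl group. The sulfonyl piperidine and the trifluoromethyl benzene lie at the ends of the molecule, whereas the rings at C7 and C1 sit directly beside the axis. Both energies and geometries come from OrbMol v2, which is a neural network potential. The drawing leaves several matters open. Which group faces O8 at each end of the motion? By which path do the two groups on N4 pass O8? Does the axis bond stretch at the top, and does N4 keep its three bonds in one plane? Do the rings on C2 and N4 stay still, or do they turn as well?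

The groups on N4 come first. C5 and C1 trade places: C5 is on the side of O8 in the starting form, C1 in the final form. The dihedral angle O8-C2-N4-C5 is about 5° in the starting form, 77° at the top of the barrier and about 145° in the final form. The torsion angle O8-C2-N4-C1 reads -64° at the top of the barrier, against about -155° in the starting form and about -15° in the final form. At the top of the barrier both groups on N4 lean toward O8, one on each face of the carbonyl plane. The bonds at the axis come next. C2-N4 stands at 1.46 Å at the top of the barrier, against 1.39 Å in the starting form and 1.40 Å in the final form. C2-O8 reads 1.20 Å at the top of the barrier, against 1.21 Å in the starting form and 1.21 Å in the final form. The total of the bond angles around N4 is 356° in the starting form, about 345° at the top of the barrier and 357° in the final form. Attention now passes to the rings at either end of the axis. A turn about C7-C2 comes with the motion, and the twist about C7-C2 (zero when flat) moves from about 40° through about 5° at the top of the barrier to about 35°. A turn about N4-C1 comes with the motion, and in the starting form the departure from flat about N4-C1 is about 40°, at the top of the barrier about 30°, in the final form about 25°. The potential was fitted to ωB97M-V/def2-TZVPD. The energies of the three points come from the same calculation. The scale is gas-phase electronic energy, from the starting form. The path passes over a saddle point 10.2 kcal/mol above the start. The path started from a single starting conformer. The same top presents a barrier of 8.9 kcal/mol for the way back. The step ends 1.3 kcal/mol above its start. Only one of the two paths over the top was calculated.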